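Which bonds are lost and which are new in `C[C:9]1(C)[CH:8]=[CH:4][C:1](c2ccc([N+](=O)[O-])cc2)=[CH:3][S:2]1>>C[C:9](C)=[CH:8]/[CH:4]=[C:1](/c1ccc([N+](=O)[O-])cc1)[CH:3]=[S:2]`, and what stands at the reacting atoms? C9 carries two methyl groups and bears no hydrogen, while S2 carries no substituent at all. C3 bears one hydrogen, and C1 bears a phenyl ring with a nitro group para to its link to C1. C8 and C4 each bear one hydrogen. The reactant is a six-membered ring of one sulfur atom and five carbon atoms, in which S2 is bonded to C9 and C3, and the two double bonds are C8-C4 and C1-C3. The step drawn here, read from left to right, is a six-electron ring opening of a 2H-thiopyran, in which the bond from sulfur to the saturated ring carbon breaks, to an open-chain thiocarbonyl compound with a cis middle double bond. The product is an open chain of six atoms, running from C9 through C8, C4, C1 and C3 to S2, with sulfur at its end. S2-C9 breaks, and with that bond the ring is gone. No bond forms between atoms that were apart in the reactant: every other change lies between atoms that are already neighbours. In the product, C9 has three carbon neighbours, the two methyl carbons and C8, and S2 has C3 as its one neighbour. C9-C8 rises to a double bond. C4-C1 rises to a double bond, and this is the middle double bond of the chain. S2-C3 rises to a double bond, which is the thiocarbonyl group. C8-C4 drops to a single bond, and C1-C3 drops to a single bond. The comparison is of electronic energies in the gas phase; one set of geometries, optimised at B3LYP-D3(BJ)/def2-SVP, serves both levels; reaction energies are differences between the reactant and the product, each at its lowest located minimum. From B3LYP/def2-SVP to B3LYP-D3(BJ)/def2-SVP this step's reaction energy goes from 10.3 kcal/mol to 13.7 kcal/mol: the reaction energy shifts by +3.4 kcal/mol. Within the class, over 290 counted steps, the median shift is +2.7 kcal/mol and eight of ten fall between +1.4 kcal/mol and +4.0 kcal/mol; this step, one of those counted, lies inside that span. For a further step of this class, add 2.7 kcal/mol to the value at B3LYP/def2-SVP, and the result estimates its reaction energy at B3LYP-D3(BJ)/def2-SVP, give or take 1.3 kcal/mol, as far as that span reaches from the median; what the margin covers is the shift's spread among the counted steps, not the error of either level. On this step: 10.3 kcal/mol plus 2.7 kcal/mol gives 13.0 kcal/mol; the value computed at B3LYP-D3(BJ)/def2-SVP is 13.7 kcal/mol; 0.7 kcal/mol apart, inside the margin.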